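I start from the bonds to be made and broken, and I need the drawing for that: `c1ccc(O/[CH:2]=[CH:5]/[CH:8]=[CH2:6])cc1.FC(F)[CH:3]=[O:7]>>FC(F)[C@H:3]1[C@H:2](Oc2ccccc2)[CH:5]=[CH:8][CH2:6][O:7]1`. C2-C3 forms. C6-O7 forms. No bond breaks outright. C3-O7 drops to a single bond. C2-C5 drops to a single bond. C8-C6 drops to a single bond. C5-C8 rises to a double bond. C2 carries the phenoxy group. C3 carries the difluoromethyl group. The new ring holds six atoms: C3, C2, C5, C8, C6 and O7.

As drawn, from left to right, this step is a hetero-Diels-Alder reaction of a diene with a heterodienophile.

In the calculation the saddle point of this step is exo, and the reacting atoms form a ring of six atoms there. Now my questions. How high is the barrier? From where do I count it? What happens to the number on another level of theory? Where does the step end?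

Before any number I fix my terms. Energies are given in electronic energy at ωB97M-V/def2-TZVP//B3LYP-D3(BJ)/def2-SVP in the gas phase and a barrier is counted from the separated molecules, unless something else is named. The calculation finds a 22.6 kcal/mol barrier in electronic energy above the separated molecules at ωB97M-V/def2-TZVP//B3LYP-D3(BJ)/def2-SVP in the gas phase.

That count starts from two molecules apart. The partners also form a complex. That minimum at the reactant end of the path is a starting point of its own. Counting from there, I get a 23.7 kcal/mol barrier in electronic energy above the complex of the two partners at ωB97M-V/def2-TZVP//B3LYP-D3(BJ)/def2-SVP in the gas phase. How far apart do the two zeros lie? Counted from the complex of the two partners the barrier in electronic energy at B3LYP-D3(BJ)/def2-SVP in the gas phase is 4.4 kcal/mol higher than counted from the separated molecules. One caution: in a basis of this size each partner borrows the other's basis functions once the two are close, which lowers the complex and the transition state by a few kcal/mol against the separated molecules (basis-set superposition).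

I keep the structures and change only the level. With the saddle point and the minima on both sides kept as optimised at B3LYP-D3(BJ)/def2-SVP, the barrier in electronic energy above the separated molecules in the gas phase comes to 14.9 kcal/mol at B3LYP-D3(BJ)/def2-SVP, 13.9 kcal/mol at B3LYP-D3(BJ)/6-31G(d), 21.1 kcal/mol at B3LYP-D3(BJ)/def2-TZVP, 20.1 kcal/mol at M06-2X/6-311+G(d,p) and 22.6 kcal/mol at ωB97M-V/def2-TZVP.

Each shift is counted against the level of the geometries. I take them one by one. Going from B3LYP-D3(BJ)/def2-SVP to B3LYP-D3(BJ)/6-31G(d)//B3LYP-D3(BJ)/def2-SVP, in electronic energy in the gas phase, moves the barrier, counted from the separated molecules, by 1.0 kcal/mol: the two values count as about the same. Next, going from B3LYP-D3(BJ)/def2-SVP to B3LYP-D3(BJ)/def2-TZVP//B3LYP-D3(BJ)/def2-SVP, in electronic energy in the gas phase, raises the barrier, counted from the separated molecules, by 6.2 kcal/mol. Then, going from B3LYP-D3(BJ)/def2-SVP to M06-2X/6-311+G(d,p)//B3LYP-D3(BJ)/def2-SVP, in electronic energy in the gas phase, raises the barrier, counted from the separated molecules, by 5.2 kcal/mol.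

One question remains: where does the step lead? The path carries a reaction energy of -24.0 kcal/mol in electronic energy between the minima at the two ends of the path at B3LYP-D3(BJ)/def2-SVP in the gas phase. The step ends with a reaction energy of -27.5 kcal/mol in electronic energy between the minima at the two ends of the path at ωB97M-V/def2-TZVP//B3LYP-D3(BJ)/def2-SVP in the gas phase.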